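The forecaster's first thought went to the ring on the left of the arrow. Here is the step: `COC(=O)c1ccc([C@@H:7]2[CH:6]=[CH:3][CH2:8][S@:1](=O)[O:2]2)cc1>>COC(=O)c1ccc(/[CH:7]=[CH:6]\[CH:3]=[CH2:8])cc1.O=[S:1]=[O:2]`. The step drawn here, read from left to right, is a retro-hetero-Diels-Alder loss of sulfur dioxide from a sultine to a diene.

I read the drawing before anything else. The ring holds six atoms: S1, O2, C7, C6, C3 and C8. C7 carries the aryl ring with the ester group. C8 is a plain methylene. C6 and C3 share the ring's double bond. S1 bears a second oxygen outside the ring. I commit to the bookkeeping now. C7-O2 breaks. C8-S1 breaks. C3-C6 drops to a single bond. C6-C7 and C8-C3 rise to double bonds. O2-S1 rises to a double bond in the free sulfur dioxide.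

The forecaster reasoned that this ring should unravel and give up sulfur dioxide. It thought that positive charge building at C7 would spread into the benzylic position and the allylic system through C6 and C3. It judged that the ester group would withdraw only mildly. The benzylic help should still dominate, in the forecaster's view. It expected C8-S1 to stretch more in absolute distance, because a carbon-sulfur bond should be long and weak. It expected C7-O2 to stretch more as a fraction of its equilibrium length.

The forecaster argued that the driving force should be strong. It reasoned that a conjugated diene and a very stable small molecule would form. The forecaster concluded that sultines of this kind should lose sulfur dioxide readily on gentle heating. It pictured both bonds stretched and the diene not yet conjugated at the saddle point. It concluded that the transition state should sit near the middle of the path.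

Now I turn to the calculation, one item at a time. I begin with the carbon-sulfur bond. The optimised structures have a C8-S1 distance of 1.88 Å at the reactant end of the path and a C8-S1 distance of 2.26 Å at the transition state. The forecast of 2.45 Å for C8-S1 is 0.19 Å longer than the calculated value. For the carbon-oxygen bond the same structures have a C7-O2 distance of 1.44 Å at the reactant end of the path and a C7-O2 distance of 1.99 Å at the transition state. The forecast of 2.05 Å for C7-O2 is 0.06 Å longer than the calculated value and counts as a hit. The guess that C8-S1 would stretch more in absolute distance does not hold: C7-O2 lengthens more.

The saddle point itself has a single imaginary frequency of 371i cm-1. Of the stretching of the two breaking bonds in the imaginary mode, C7-O2 makes up 67%.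

Now I want the bond orders. The charges are IAO charges and the bond orders are of Wiberg's kind, in the IAO basis, at B3LYP-D3(BJ)/def2-SVP. At the saddle point I read C8-S1 with a bond order of 0.44 at the transition state and C7-O2 with a bond order of 0.38. The diene carbons carry C8-C3 with a bond order of 1.37, C6-C7 with a bond order of 1.33 and C3-C6 with a bond order of 1.49. The sulfur dioxide unit has O2-S1 with a bond order of 1.10. Against both ends of the path, C8-S1 has made 49% of its change in bond order, and C7-O2 has made 60% of its change in bond order. On average the two breaking bonds stand at 54% of their change in bond order. The blind forecast that the transition state would be central holds: the saddle point is central.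

I commit to one remaining number, the height. Energies are given in electronic energy at ωB97M-V/def2-TZVP//B3LYP-D3(BJ)/def2-SVP in the gas phase, unless something else is named, and a barrier is counted from the reactant at its lowest located minimum. The path computed for this step runs through the exo saddle point. The calculation gives a barrier in electronic energy above the reactant at its lowest located minimum at ωB97M-V/def2-TZVP//B3LYP-D3(BJ)/def2-SVP in the gas phase that comes to 27.1 kcal/mol. The blind forecast of 24.0 kcal/mol for the barrier in electronic energy above the reactant at its lowest located minimum at ωB97M-V/def2-TZVP//B3LYP-D3(BJ)/def2-SVP in the gas phase lies 3.1 kcal/mol under the calculated value.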